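What has to happen to the bonds when these two molecules react: `[N-:3]=[N+:6]=[O:1].c1ccc([C:8]#[CH:7])nc1>>c1ccc(-[c:8]2[o:1][n:6][n:3][cH:7]2)nc1`?

As drawn, from left to right, this step is a 1,3-dipolar cycloaddition of nitrous oxide to an alkyne.

Two bonds have to be made, O1-C8 and N3-C7, and the drawing marks none as broken outright. Nitrous oxide, `[N-:3]=[N+:6]=[O:1]`, is a chain of three atoms: O1 is double-bonded to the central N6, which carries the formal positive charge, and N6 is double-bonded to N3, which carries the formal negative charge. The alkyne, `[CH:7]#[C:8]c1ccccn1`, has its triple bond between C8 and C7. C7 is the terminal carbon and bears one hydrogen. C8 bears a pyridine ring, joined through the ring carbon next to the ring nitrogen. In the product, `c1ccc(-[c:8]2[cH:7][n:3][n:6][o:1]2)nc1`, the new bonds close a five-membered ring of O1, N6, N3, C7 and C8, and the drawing shows no formal charges. O1-N6 drops to a single bond. C8-C7 is a double bond of that ring in place of the triple bond.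

Every structure stays as optimised in the gas phase; a solvent model changes the energy alone; each barrier stands above the separated molecules; every barrier here is an electronic energy at B3LYP-D3(BJ)/def2-SVP. In a conductor-like polarizable continuum model of acetonitrile this step's barrier is 25.2 kcal/mol; in the SMD (solvation model based on density) continuum model of acetonitrile it is 24.1 kcal/mol: a change of -1.1 kcal/mol. Taking the 119 counted steps of the class together, the median of the shifts is -1.1 kcal/mol, and -1.3 kcal/mol to -0.7 kcal/mol is the span of eight in ten; this step is one of the counted; it lies within that span. Should a further step of the class come up, take 1.1 kcal/mol off its barrier in the conductor-like model of acetonitrile to estimate the one in the SMD model of acetonitrile; the margin on that is 0.4 kcal/mol, the farthest that the span runs from its median; the margin speaks of the shift alone and leaves open whether either model is right. For the step at hand, 25.2 kcal/mol less 1.1 kcal/mol gives 24.1 kcal/mol, the very value computed in the SMD model of acetonitrile, to the tenth; the barrier in the conductor-like model of acetonitrile, left as it is, lies 1.1 kcal/mol from the value computed in the SMD model of acetonitrile.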